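In `C[C:3](=[CH2:6])[C-:8](C1OCCO1)[N+:1](C)=[CH2:5]>>C[C:3]1=[C:8](C2OCCO2)[N:1](C)[CH2:5][CH2:6]1`, the one bond to be made is C5-C6, and none has to be broken outright. C5 is the methylene end on N1, and C6 is the methylene end of the vinyl group on C3. Three further bonds change in the drawing. N1-C5 drops to a single bond, C3-C6 drops to a single bond, and C8-C3 rises to a double bond. The formal negative charge on C8 and the formal positive charge on N1 are both gone in the product. The atoms N1, C5, C6, C3 and C8 end up as a ring in which C3 keeps its methyl group, N1 keeps its methyl group and C8 keeps its substituent, the ring with two oxygen atoms. As drawn, from left to right, this step is a 1,5-electrocyclisation of a C-vinyl azomethine ylide.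

The saddle point and the minima on both sides were optimised at B3LYP-D3(BJ)/def2-SVP, and every other level in this discussion is a single point on those geometries. Two questions stand open. How high is the saddle point at the level of the geometries? What do the other levels give on the same structures? Unless the sentence names something else, read every energy as electronic energy at B3LYP-D3(BJ)/def2-SVP in the gas phase and every barrier as measured from the reactant at its lowest located minimum.

At the level of the geometries, the calculation arrives at a barrier of 7.8 kcal/mol above the reactant at its lowest located minimum, in electronic energy at B3LYP-D3(BJ)/def2-SVP in the gas phase. Taking the single points one at a time, the first has a barrier of 8.8 kcal/mol above the reactant at its lowest located minimum, in electronic energy at B3LYP-D3(BJ)/def2-TZVP//B3LYP-D3(BJ)/def2-SVP in the gas phase. The second has a barrier of 6.7 kcal/mol above the reactant at its lowest located minimum, in electronic energy at PBE0-D3(BJ)/def2-SVP//B3LYP-D3(BJ)/def2-SVP in the gas phase. For the third, the computed value is a barrier of 7.9 kcal/mol above the reactant at its lowest located minimum, in electronic energy at M06-2X/6-31G(d)//B3LYP-D3(BJ)/def2-SVP in the gas phase. The fourth and last single point yields a barrier of 8.4 kcal/mol above the reactant at its lowest located minimum, in electronic energy at ωB97X-D/def2-TZVP//B3LYP-D3(BJ)/def2-SVP in the gas phase.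

Now the reaction energies, for the passage from the open reactant to the ring. The level of the geometries assigns this passage a reaction energy of -42.7 kcal/mol between the reactant and the product, each at its lowest located minimum, in electronic energy at B3LYP-D3(BJ)/def2-SVP in the gas phase. The first single point assigns it a reaction energy of -40.2 kcal/mol between the reactant and the product, each at its lowest located minimum, in electronic energy at B3LYP-D3(BJ)/def2-TZVP//B3LYP-D3(BJ)/def2-SVP in the gas phase. From the second comes a reaction energy of -48.7 kcal/mol between the reactant and the product, each at its lowest located minimum, in electronic energy at PBE0-D3(BJ)/def2-SVP//B3LYP-D3(BJ)/def2-SVP in the gas phase. The third brings a reaction energy of -48.7 kcal/mol between the reactant and the product, each at its lowest located minimum, in electronic energy at M06-2X/6-31G(d)//B3LYP-D3(BJ)/def2-SVP in the gas phase. The fourth closes the series with a reaction energy of -48.2 kcal/mol between the reactant and the product, each at its lowest located minimum, in electronic energy at ωB97X-D/def2-TZVP//B3LYP-D3(BJ)/def2-SVP in the gas phase.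

How far does each barrier stand from the value at the level of the geometries, and in which direction? For the first single point, with B3LYP-D3(BJ)/def2-SVP as the reference, B3LYP-D3(BJ)/def2-TZVP//B3LYP-D3(BJ)/def2-SVP moves the barrier, counted from the reactant at its lowest located minimum, by no more than 1.0 kcal/mol, in electronic energy in the gas phase: the two values count as about the same. For the second, with B3LYP-D3(BJ)/def2-SVP as the reference, PBE0-D3(BJ)/def2-SVP//B3LYP-D3(BJ)/def2-SVP gives a barrier, counted from the reactant at its lowest located minimum, that is 1.1 kcal/mol lower, in electronic energy in the gas phase. For the third, with B3LYP-D3(BJ)/def2-SVP as the reference, M06-2X/6-31G(d)//B3LYP-D3(BJ)/def2-SVP moves the barrier, counted from the reactant at its lowest located minimum, by no more than 0.1 kcal/mol, in electronic energy in the gas phase: the two values count as about the same. For the fourth, with B3LYP-D3(BJ)/def2-SVP as the reference, ωB97X-D/def2-TZVP//B3LYP-D3(BJ)/def2-SVP moves the barrier, counted from the reactant at its lowest located minimum, by no more than 0.6 kcal/mol, in electronic energy in the gas phase: the two values count as about the same.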